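Bonds to make and break in `C[n:6]1[n:3][n:9][c:7](CC(F)(F)F)[n:5]1>>C[N-:6][N+:5]#[C:7]CC(F)(F)F.[N:3]#[N:9]`: as drawn, none is made, and two break, C7-N9 and N6-N3. Now the reactant, atom by atom, `C[n:6]1[n:3][n:9][c:7](CC(F)(F)F)[n:5]1`. It is a five-membered ring of four nitrogens and one carbon, and going round it the atoms run N6, N3, N9, C7, N5 and back to N6. N6 carries the methyl group, C7 carries the trifluoroethyl chain, and N3, N9 and N5 carry no substituent. Written with localised bonds, the ring has N3-N9 and C7-N5 double and its other three bonds single. So both bonds that break are single bonds, and they sit on either side of N3-N9 in the ring. Note to self: cut those two and the N3-N9 unit leaves as a free molecule, `[N:3]#[N:9]`, with each of its two nitrogens bonded to the other and to nothing else. The remainder is an open chain, `C[N-:6][N+:5]#[C:7]CC(F)(F)F`. Reading along it: the methyl group on N6, N6 bonded to N5, N5 bonded to C7, and C7 bonded to the methylene carbon of the side chain. C7 keeps that carbon and N5 keeps N6. As drawn, C7-N5 and N3-N9 are double in the reactant and triple in the products. N5-N6 is drawn single on both sides of the arrow. The reactant carries no formal charges, the chain has a formal negative charge on N6 and a formal positive charge on N5, and the departing molecule is neutral. No bond inside the methyl group or the trifluoroethyl chain changes. One ring in, two fragments out. How high is the saddle point on the way from the reactant to those two fragments?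

Each number in a solvent rests on single points at the gas-phase geometries, in electronic energy at B3LYP-D3(BJ)/def2-SVP, and is set against the gas phase; the barrier is counted from the minimum at the reactant end of the path; up to 0.5 kcal/mol counts as about the same. The calculation finds a barrier of 45.1 kcal/mol in the gas phase for this step. In the conductor-like model acetonitrile raises the barrier by 3.3 kcal/mol and toluene raises it by 1.9 kcal/mol. In SMD acetonitrile raises the barrier by 4.0 kcal/mol and toluene raises it by 2.3 kcal/mol. The two continuum models part most for acetonitrile: SMD gives a barrier 0.7 kcal/mol higher than the conductor-like model. The charges are IAO charges. The labelled atoms are N6, N3, N9, C7 and N5, all of them ring atoms in the reactant as drawn: C7-N9 and N6-N3 break, while C7-N5, N3-N9 and N5-N6 remain as bonds whose order changes. At the transition state the labelled atoms bear 0.54 e less charge, signs aside, than at the reactant end of the path. Take 100 steps computed alike whose labelled atoms bear over 0.10 e less charge, signs aside, at the transition state: acetonitrile in the conductor-like model lowers the barrier in 30 of them, leaves it about the same in 35 and raises it in 35; this step is among the 35 with the higher barrier; in SMD acetonitrile raises this step's barrier.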